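Begin with what the drawing of `C/[CH:3]=[CH:1]/[CH2:2][OH:9]` allows. C2 is a methylene carbon that carries the hydroxyl oxygen O9. C1 stands beside it, and C1 is joined by a double bond to C3, which bears a methyl group and one hydrogen. In the product `C[CH:3]([OH:9])[CH:1]=[CH2:2]` the hydroxyl group sits on C3, and C2 is a terminal methylene carbon.

What has to change between these two pictures? C2-O9 breaks and C3-O9 forms. C1-C2 rises to a double bond, and C3-C1 drops to a single bond. O9 keeps its hydrogen on both sides. The reacting atoms C2, C1, C3 and O9 form a ring of four atoms at the transition state.

Three things are open. How far from each carbon does the oxygen stand at the saddle point? Which of the two carbon-oxygen bonds has changed further there? And what does such a shift cost?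

The RGD1 data set reports no path followed from this saddle point at a DFT level; it assigned the saddle point to this reaction with a trained classifier. The saddle point and the energies are the set's: electronic energies at B3LYP-D3/TZVP in the gas phase, each side as the set optimised it. Ours, at B3LYP-D3(BJ)/def2-SVP on the set's geometries, are the bond orders (Wiberg, IAO basis) and the IAO charges. The direction told here is the opposite of the one that the set lists, and the barrier at the set's level is counted from the set's own energies of the saddle point and of the side told here as the reactant.

On the distances, the optimised saddle point answers plainly: C2-O9 at the transition state, 2.21 Å, and C3-O9, 2.23 Å, are about the same. Equal lengths alone do not say how much bonding is left, and the bond orders have to be asked. The analysis finds a C2-O9 bond order of 0.41 at the transition state and a C3-O9 bond order of 0.39. Set against what each bond has in the reactant and in the product, at the transition state, C3-O9 is less advanced than C2-O9. In shares: C2-O9 has made 58% of its change in bond order at the transition state, and C3-O9 has made 39% of its change in bond order.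

What of the carbon chain beneath the oxygen? There the computed values are a C1-C2 bond order of 1.50 and a C3-C1 bond order of 1.43.

Which side does the saddle point look like? On that question, the saddle point is central.

Now the cost. The calculation gives a 61.3 kcal/mol barrier above the reactant. How do the two alcohols compare in energy? The two sides differ by a reaction energy that comes to -0.6 kcal/mol. For the way back there is a reverse barrier above the product that comes to 61.9 kcal/mol.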